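`[CH:9]#[N+:2][O-:7].C1C[C:8](=[O:6])C1`

The ring in which the bonds change has five atoms at the saddle point: C9, N2, O7, C8 and O6, as labelled in `[CH:9]#[N+:2][O-:7].C1C[C:8](=[O:6])C1>>C1C[C:8]2(C1)[O:7][N:2]=[CH:9][O:6]2`. As drawn, from left to right, this step is a 1,3-dipolar cycloaddition of a nitrile oxide to a carbonyl group. The first molecule, `[CH:9]#[N+:2][O-:7]`, is a nitrile oxide: C9 carries one hydrogen and a triple bond to N2, which bears a formal positive charge, and O7, bonded to N2, bears a formal negative charge. The second, `C1C[C:8](=[O:6])C1`, is cyclobutanone, with C8 as the carbonyl carbon in a four-membered carbocycle and O6 as the carbonyl oxygen. Two bonds form: C9-O6 and O7-C8. C9-N2 drops to a double bond, and O6-C8 drops to a single bond. In `[CH:9]1=[N:2][O:7][C:8]2(CCC2)[O:6]1` the new ring holds both oxygens; C8 is a spiro carbon bearing O6 and O7, C9 bears O6, a double bond to N2 and its hydrogen, and no formal charge remains. One level throughout, B3LYP-D3(BJ)/def2-SVP, geometries and harmonic frequencies included; 298.15 K, ideal gases at 1 atm each; in this class two molecules meet at the saddle point; each barrier is taken from the separated molecules. A free energy of activation holds more than the electronic barrier: the changes in zero-point energy and thermal enthalpy, and the entropy change times minus the temperature. This step's barrier is 14.4 kcal/mol in electronic energy and 27.9 kcal/mol in free energy: a correction of +13.5 kcal/mol. By itself the entropy term is +12.9 kcal/mol: two molecules that moved freely are one unit at the saddle point, and that motion is now vibration. 69 steps counted for the class: a median correction of +13.7 kcal/mol, four in five between +12.7 kcal/mol and +14.7 kcal/mol; this step's correction lies inside that range. To estimate a further step of this class, add 13.7 kcal/mol to its electronic barrier and expect to be within 1.0 kcal/mol, as for at least four in five counted steps. Here: 28.1 kcal/mol by the sum, 27.9 kcal/mol by the calculation: 0.2 kcal/mol apart, inside the margin.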